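`C[C:8]1=[N:9][C:3](=O)[CH:5](O)[NH:2][N:1]1C`

Let us start with the bonds. C5-C3 breaks and N1-N2 breaks, and with those two gone the molecule falls into two parts. You can read this off the labelled reaction, `C[C:8]1=[N:9][C:3](=O)[CH:5](O)[NH:2][N:1]1C>>[H]/[N:2]=[CH:5]\O.C/[C:8]([N:9]=[C:3]=O)=[N:1]\C`.

Look at the reactant, `C[C:8]1=[N:9][C:3](=O)[CH:5](O)[NH:2][N:1]1C`. It is a ring of six atoms as drawn: N1, N2, C5, C3, N9 and C8. N1 carries a methyl group, C8 carries another, C5 carries a hydroxyl group and C3 is a carbonyl carbon. What becomes of the other ring bonds? C5-N2 rises to a double bond, and that pair of atoms leaves as `[H]/N=C\O`. N1-C8 rises to a double bond as well, C8-N9 drops to a single bond, and C3-N9 rises to a double bond. These four atoms stay in one chain, `C/N=C(\C)N=C=O`.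

What does the saddle point look like? In the calculation the reacting atoms form a ring of six atoms there. The saddle point and the minima on both sides of it were optimised at B3LYP-D3(BJ)/def2-SVP in the gas phase. Every other level you are about to meet is a single point on those same structures.

So two questions are open. How high is the barrier at each of the levels? And how far does the number at each other level stand from the number at the level of the geometries?

Before any energy you need the convention: unless something else is named, an energy here is an electronic energy at B3LYP-D3(BJ)/def2-SVP in the gas phase, and a barrier is counted from the minimum at the reactant end of the path.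

Now the barriers. At the geometries' own level the step has a 41.1 kcal/mol barrier in electronic energy above the minimum at the reactant end of the path at B3LYP-D3(BJ)/def2-SVP in the gas phase. Next, the calculation yields a 41.5 kcal/mol barrier in electronic energy above the minimum at the reactant end of the path at B3LYP/def2-SVP//B3LYP-D3(BJ)/def2-SVP in the gas phase. Then comes a 48.0 kcal/mol barrier in electronic energy above the minimum at the reactant end of the path at M06-2X/def2-TZVP//B3LYP-D3(BJ)/def2-SVP in the gas phase. The fourth level returns a 47.6 kcal/mol barrier in electronic energy above the minimum at the reactant end of the path at ωB97M-V/def2-TZVP//B3LYP-D3(BJ)/def2-SVP in the gas phase.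

And where does the path end? For the reaction energy, the geometries' own level gives a -9.4 kcal/mol reaction energy in electronic energy between the minima at the two ends of the path at B3LYP-D3(BJ)/def2-SVP in the gas phase. In the same order as before, you then find a -11.4 kcal/mol reaction energy in electronic energy between the minima at the two ends of the path at B3LYP/def2-SVP//B3LYP-D3(BJ)/def2-SVP in the gas phase. The third entry is a -7.2 kcal/mol reaction energy in electronic energy between the minima at the two ends of the path at M06-2X/def2-TZVP//B3LYP-D3(BJ)/def2-SVP in the gas phase. The series closes with a -6.9 kcal/mol reaction energy in electronic energy between the minima at the two ends of the path at ωB97M-V/def2-TZVP//B3LYP-D3(BJ)/def2-SVP in the gas phase.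

That leaves the second question, the shifts of the barrier, taken level by level in the same order. In electronic energy in the gas phase, the change from B3LYP-D3(BJ)/def2-SVP to B3LYP/def2-SVP//B3LYP-D3(BJ)/def2-SVP moves the barrier, counted from the minimum at the reactant end of the path, by 0.4 kcal/mol, which counts as about the same. In electronic energy in the gas phase, the change from B3LYP-D3(BJ)/def2-SVP to M06-2X/def2-TZVP//B3LYP-D3(BJ)/def2-SVP raises the barrier, counted from the minimum at the reactant end of the path, by 6.8 kcal/mol. In electronic energy in the gas phase, the change from B3LYP-D3(BJ)/def2-SVP to ωB97M-V/def2-TZVP//B3LYP-D3(BJ)/def2-SVP raises the barrier, counted from the minimum at the reactant end of the path, by 6.5 kcal/mol.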